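A: In `c1(-c2[c:3]c(c(=O)[nH]c2-c2ccc(F)cc2)OC[CH:1]=[CH2:5])ccc(cc1)F>>c1(-c2c(-c3ccc(cc3)F)[c:3]3c(OC[CH:1][CH2:5]3)c([nH]2)=O)ccc(F)cc1`, C3 is a ring carbon that bears no hydrogen and carries the unpaired electron. One ring neighbour of C3 carries a fluorophenyl group; the other carries the oxygen of the allyl group. In that allyl group, C1 is the inner alkene carbon and C5 the terminal methylene carbon.

B: What sits on the two alkene carbons?

A: C5 carries two hydrogens and has C1 as its one carbon neighbour. C1 carries one hydrogen and the methylene group joined to the oxygen.

B: Which bonds have to change?

A: C5-C3 forms. C5-C1 turns into a single bond. In the product, C1 carries the unpaired electron.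

B: What kind of step is that?

A: Read left to right, the step is a six-membered ring closure by an aryl radical onto an allyl group.

B: How long are the two bonds at C5 in the transition state?

A: The saddle point shows C5-C3 of length 2.31 Å in the transition state, with C5-C1 at 1.35 Å at the transition state.

B: And what do the structures on either side show?

A: The reactant has a C5-C1 separation of 1.32 Å at the path's reactant end. The product has C5-C3 of length 1.51 Å at the end of the path, with C5-C1 measuring 1.48 Å at the path's product end.

B: Now the energies. What do they refer to?

A: For this step, values are gas-phase free energy (low modes after Grimme, at 298 K and 1 atm), counted from the reactant-side minimum. OrbMol v2 (a neural network potential) gave energies and coordinates.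

B: How high does the barrier lie?

A: The calculation finds a barrier of 7.0 kcal/mol. The path was traced from a single initial conformer.

B: And where does the step come out?

A: The ring closure has a reaction energy of -36.0 kcal/mol from the first minimum to the last. The potential approximates ωB97M-V in def2-TZVPD.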